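I start with what is drawn. The reactant is `CC(C)(C=O)C=C=O`, with labels `C[C:7](C)([CH:2]=O)[CH:5]=[C:8]=O`. C7 is a quaternary carbon. It carries two methyl groups, the formyl carbon C2 and the ketene carbon C5. C5 bears one hydrogen and is double-bonded to C8, the central ketene carbon, which carries the oxygen. The product is `C[C:7]1(C)[C:8](=O)[CH:5]1[CH:2]=O`. There C7, C8 and C5 make a three-membered ring, C8 keeps its carbonyl oxygen, and the formyl group now sits on C5.

I list the bond changes. C7-C8 forms. C2-C5 forms. C7-C2 breaks. The formyl group moves from C7 to its neighbour C5, and the ring closes in the same step. The reacting atoms C7, C2, C5 and C8 form a ring of four atoms at the transition state.

What would one say from the structures alone? The forecaster reasoned that C7 could not accept a bond to C8 while it still carried four substituents. It reasoned that the formyl shift should therefore come ahead of the ring closure, with C7-C2 changing before C7-C8. The forecaster pictured the formyl carbon sliding across to C5, and it thought that the ring would close only once the shift was essentially done. That would make a path in two stages through a single transition state. The forecaster judged the step to be strongly uphill, so it expected a late transition state. It also argued that an acyl shift to a neutral carbon should be costly, and it thought that the two methyl groups would offset this only in part.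

Now I walk the path. I need conventions for that. On the energies, what follows is electronic energy at B3LYP-D3(BJ)/def2-SVP in the gas phase wherever nothing else is named, with each barrier counted from the minimum at the reactant end of the path. On the bonding measures, the bond orders are of Wiberg's kind, in the IAO basis and the charges are IAO charges.

I look at the reactant end and ask where the three changing bonds stand there. In the calculation, at 3% of the stretch of the path in which the bonds change the electronic energy at B3LYP-D3(BJ)/def2-SVP in the gas phase is 28.3 kcal/mol above the minimum at the reactant end of the path, with C7-C8 at 2.17 Å (bond order 0.12), C2-C5 at 2.09 Å (0.12), C7-C2 at 1.49 Å (0.95).

Next I want the top of the path. Where does it lie? The computed profile answers that the transition state comes at 53% of the stretch of the path in which the bonds change. On the position of the saddle point, the blind forecast that the transition state would be late does not hold: judged by how far the bond changes have come, the transition state is central.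

How high is it? The climb comes out as a barrier of 68.5 kcal/mol in electronic energy above the minimum at the reactant end of the path at B3LYP-D3(BJ)/def2-SVP in the gas phase. A single point on the same geometry gives a barrier of 69.1 kcal/mol in electronic energy above the minimum at the reactant end of the path at ωB97M-V/def2-TZVP//B3LYP-D3(BJ)/def2-SVP in the gas phase. The blind forecast of 45.0 kcal/mol for the barrier in electronic energy above the minimum at the reactant end of the path at B3LYP-D3(BJ)/def2-SVP in the gas phase came out 23.5 kcal/mol too low.

Now the sequence of the bonds. I take the midpoint of each change as my marker. For the ring-closing bond, C7-C8 reaches half of its change at 44% of the stretch of the path in which the bonds change. For the breaking bond, C7-C2 reaches half of its change at 64% of that stretch. As to which of these two moves ahead: the blind forecast that C7-C2 would change before C7-C8 along the path does not hold: along the path C7-C8 changes before C7-C2.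

The bond from the formyl carbon to C5 needs its own marker, and C2-C5 reaches half of its change at 47% of the stretch of the path in which the bonds change. Set against the breaking bond, along the path C7-C2 lags behind C2-C5.

Do the changes fall into separate phases? The blind forecast that the path would run in two stages does not hold: along the path the bonds change in one stage.

I finish at the product end and look at the same three bonds once again: at 98% of the stretch of the path in which the bonds change the electronic energy at B3LYP-D3(BJ)/def2-SVP in the gas phase is 47.5 kcal/mol above the minimum at the reactant end of the path, with C7-C8 at 1.44 Å (bond order 0.95), C2-C5 at 1.49 Å (1.02), C7-C2 at 2.19 Å (0.13).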